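The drawing shows which groups sit at the reacting atoms: `C1CC1[N+:9](=[CH2:8])[O-:7].CN(C)[C:1]#[C:4]C>>CN(C)[C:1]1=[C:4](C)[CH2:8][N:9](C2CC2)[O:7]1`. As drawn, from left to right, this step is a 1,3-dipolar cycloaddition of a nitrone to an alkyne. Partner A is `[CH2:8]=[N+:9]([O-:7])C1CC1`, which bears O7, C8 and N9, and partner B is `C[C:4]#[C:1]N(C)C`, which bears C1 and C4.

In partner A, N9 carries a cyclopropyl group and stands between O7 and the methylene end C8, which bears only hydrogens. N9 has the formal positive charge and O7 the formal negative one. In partner B, C1 carries the dimethylamino group and C4 carries a methyl group.

Which bonds have to change? Two bonds form: C8-C4 and O7-C1. The new ring runs through O7, C1, C4, C8 and N9. C8-N9 drops to a single bond. C4-C1, a triple bond as drawn, is a double bond in the product, where C1 keeps the dimethylamino group and C4 keeps its methyl group.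

Does the path pass through an intermediate, or do both new bonds arise in a single passage? The path has a single stage.

How long are the new bonds at the saddle point? The optimised structure has lengths of 2.02 Å for C8-C4 and 2.51 Å for O7-C1 at the transition state. The finished ring has C8-C4 measuring 1.51 Å at the product end of the path and O7-C1 measuring 1.38 Å.

Lengths alone leave open how far the bonding has moved. By bond order is meant the Wiberg bond order in the IAO basis, by charge the IAO charge, at B3LYP-D3(BJ)/def2-SVP. Which of the two new bonds has come further? C8-C4 has made 43% of its change in bond order at the transition state, while O7-C1 has made 19% of its change in bond order. The pair of new bonds shows a synchronicity of 0.60 at the transition state. As for the sequence, along the path C8-C4 changes before O7-C1.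

What has happened meanwhile to the bonds already in place? The same structure has a C8-N9 bond order of 1.35 at the transition state, a C4-C1 bond order of 2.29 and an N9-O7 bond order of 1.17.

Where, then, does this point lie between reactant and product? On average the two forming bonds stand at 31% of their change in bond order, and the saddle point is early.

Which of the two molecules gives electrons on the way there? In the calculation, partner B has given up 0.15 e of charge at the transition state, and partner A has taken up 0.15 e of charge at the transition state.

How high is the climb to this point? Energies are given in free energy (harmonic, 1 atm) at ωB97M-V/def2-TZVP//B3LYP-D3(BJ)/def2-SVP in the gas phase, unless something else is named, and a barrier is counted from the complex of the two partners. The calculation gives a barrier above the complex of the two partners, in free energy (harmonic, 1 atm) at ωB97M-V/def2-TZVP//B3LYP-D3(BJ)/def2-SVP in the gas phase that comes to 23.1 kcal/mol.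

And where does the step end, once the ring is complete? The path finishes with a reaction energy of -37.8 kcal/mol between the minima at the two ends of the path, in free energy (harmonic, 1 atm) at ωB97M-V/def2-TZVP//B3LYP-D3(BJ)/def2-SVP in the gas phase.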